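The reactant `C1[C@@H]2O/[C:6](=[N:8]\[H])[C@@H:7]2[CH2:3]1` joins two four-membered rings at a shared carbon-carbon bond. One ring holds only carbon atoms, among them C3 and C7. The other ring holds the oxygen atom and C6, which is bonded to that oxygen, to C7 and, by a double bond outside the ring, to N8. N8 bears H8, and C3, the ring neighbour of C7, bears H3. The products are `[H][H]` and `C1[C@H](O[C:6]#[N:8])[CH:7]=[CH:3]1`. Three bonds break between the two drawings: C3-H3, N8-H8 and C6-C7. One new bond, H8-H3, forms. C3-C7 rises to a double bond, and the link from N8 to C6 is drawn triple in the product. The atoms H3, C3, C7, C6, N8 and H8 make up a ring of six reacting atoms at the saddle point.

The forecaster reasoned that expelling dihydrogen should be costly, since both hydrogen atoms would have to come close while partly bound to their donors. It reasoned that opening the fused rings and making the cyano group should pay back part of that cost, so that the barrier would stay below that of a simple loss of dihydrogen. The forecaster expected the cleavage of the carbon-carbon bond to be the further developed, since the relief would begin as soon as the two carbons part. The nitrogen-bound hydrogen was expected to sit between nitrogen and the other hydrogen, with its bond stretched only moderately.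

The saddle point and the energies at ωB97X-D3/def2-TZVP are those of the data set of Grambow, Pattanaik and Green: enthalpies in the gas phase, each side as the set optimised it, the molecules of a side together as one complex. The set checked that the motion of the imaginary mode fits the bonds that change and reports no path followed down from the saddle point. Bond orders (Wiberg, IAO basis) and IAO charges are ours, at B3LYP-D3(BJ)/def2-SVP on the set's geometries, as is any energy named at that level.

How long are the four forming and breaking bonds at the saddle point? The calculation gives 0.89 Å for H8-H3 and 1.56 Å for C3-H3 and 1.96 Å for C6-C7 and 1.49 Å for N8-H8 at the transition state. For the reference lengths it gives C6-C7 at 1.50 Å in the reactant and N8-H8 at 1.02 Å. On the carbon-carbon distance: the blind forecast of 2.15 Å for C6-C7 at the transition state came out 0.19 Å too long. On the nitrogen-hydrogen distance: the forecast of 1.32 Å for N8-H8 came out 0.17 Å too short.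

How far has each bond come? In terms of bond order, C6-C7 stands at 57% of its change in bond order, and N8-H8 stands at 65% of its change in bond order. On these two bonds: the blind forecast that C6-C7 would be further along than N8-H8 at the transition state has the numbers leaning against it: they put N8-H8 ahead, though not by enough on every measure for a firm call. Within the two pairs, at the transition state, C6-C7 and H8-H3 are about equally far along, and at the transition state, N8-H8 and C3-H3 are about equally far along. Across all four, on average the four forming and breaking bonds stand at 60% of their change in bond order at the transition state, and the transition state is late. The two bonds that gain multiple character show a C3-C7 bond order of 1.40 at the transition state and an N8-C6 bond order of 2.34. The motion at the saddle point has a single imaginary frequency of 1497i cm-1.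

How high is the barrier? The calculation gives a barrier above the reactant that comes to 98.5 kcal/mol. On this height: the blind forecast of 43.0 kcal/mol for the barrier came out 55.5 kcal/mol too low. The comparison of the two sides gives a 39.7 kcal/mol reaction energy. For the back reaction the calculation gives a reverse barrier above the products' complex that comes to 58.8 kcal/mol.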